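In `FC(F)(F)[C:5]([CH:9]=[CH2:8])=[CH2:1].C1CC1[CH:2]=[O:4]>>FC(F)(F)[C:5]1=[CH:9][CH2:8][O:4][C@@H:2](C2CC2)[CH2:1]1`, the bonds C1-C2 and C8-O4 have to be made; no bond has to be broken, and four bonds change their order. As drawn, from left to right, this step is a hetero-Diels-Alder reaction of a diene with a heterodienophile. The diene `[CH2:8]=[CH:9][C:5](=[CH2:1])C(F)(F)F` is a chain of four carbons, C1, C5, C9 and C8, with the double bonds C1-C5 and C9-C8 joined through the single bond C5-C9. Its two ends, C1 and C8, are methylene groups. The inner carbon C5 carries a trifluoromethyl group, and the inner carbon C9 carries one hydrogen. The heterodienophile `[O:4]=[CH:2]C1CC1` is an aldehyde: its carbonyl carbon C2 is double-bonded to O4 and bears one hydrogen and a cyclopropyl group, whose three-membered ring stays intact in the drawn product. The two molecules join end to end. C1, the methylene end attached to C5, bonds to the carbonyl carbon C2, and C8, the methylene end attached to C9, bonds to the oxygen O4. C1-C5 drops to a single bond, C9-C8 drops to a single bond, and C2-O4 drops to a single bond, while C5-C9 rises to a double bond. At the saddle point the reacting atoms form a ring of six atoms, and the transition state is endo. The product `FC(F)(F)[C:5]1=[CH:9][CH2:8][O:4][C@@H:2](C2CC2)[CH2:1]1` holds a new six-membered ring with O4 as its one heteroatom. In it, C2 is a stereocentre with the configuration drawn, bearing hydrogen, the cyclopropyl group, O4 and C1, and the trifluoromethyl group stands on C5 of the ring double bond C5-C9. Both barriers are electronic energies in the gas phase, counted from the separated molecules, on geometries from B3LYP-D3(BJ)/def2-SVP. From B3LYP/def2-SVP to B3LYP-D3(BJ)/def2-SVP this step's barrier goes from 30.1 kcal/mol to 21.8 kcal/mol: by -8.3 kcal/mol. Over 638 steps of the class, computed alike, that change has a median of -7.2 kcal/mol; its middle eight tenths run from -8.9 kcal/mol to -6.0 kcal/mol: this step lies inside that span. The barrier at B3LYP/def2-SVP with the class's median added came within 1.7 kcal/mol of the barrier at B3LYP-D3(BJ)/def2-SVP in eight of ten or more of these steps: allow for as much on a next step of the class. On this step itself 30.1 kcal/mol with the median added gives 22.9 kcal/mol, 1.1 kcal/mol from the 21.8 kcal/mol at B3LYP-D3(BJ)/def2-SVP: within that allowance.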